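Methoxy member: `[cH:8]1[cH:2][cH:3][n:10][n:5][cH:7]1.CO/[CH:11]=[CH:1]/C>>CO[C@H:11]1[C@H:7]2[CH:8]=[CH:2][C@H:3]([N:10]=[N:5]2)[C@@H:1]1C`

Methyl member: `[cH:8]1[cH:2][cH:3][n:10][n:5][cH:7]1.C/[CH:1]=[CH:11]/C>>C[C@H:1]1[C@@H:3]2[CH:2]=[CH:8][C@@H:7]([N:5]=[N:10]2)[C@@H:11]1C`

The pair shown is made of two reactions of a single class: each time, from left to right as drawn, a Diels-Alder reaction of an azine with an alkene or allene.

A single group separates the two reactions: C11 carries a methoxy group in the methoxy member and a methyl group in the methyl member. The left-hand side of each reaction holds two separate molecules. One is the azine, a six-membered ring in which C3, C2, C8 and C7 form a chain of carbons closed by the adjacent nitrogens N10 and N5. The other is an open-chain alkene with its double bond between C1 and C11 and a methyl group on C1. The right-hand side of each reaction holds one bicyclic molecule, with C3 and C7 as bridgeheads linked by three bridges: N10 and N5, C2 and C8, C1 and C11. Two bonds form in both members: C3-C1 forms, and C7-C11 forms. No connection between two atoms is lost. C1-C11 drops to a single bond. N10-N5 rises to a double bond, and C8-C2 rises to a double bond. C3-N10, N5-C7, C2-C3 and C8-C7 each drop to a single bond. On both sides the changed group is attached to C11, an atom of the new bond C7-C11 and next to C1, an atom of the new bond C3-C1.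

What is compared throughout is the electronic reaction energy at B3LYP-D3(BJ)/def2-SVP; reactants and products keep their gas-phase structures, and the solvent model is applied to these in a single-point calculation; lower means more negative or less positive, and a lower member is named only where the two differ by more than 1.0 kcal/mol; both reaction energies are defined alike: the difference between the separate, relaxed molecules of the two sides, with the left-hand side subtracted. The reaction energies in the gas phase are -4.4 kcal/mol (the methoxy member) and -7.6 kcal/mol (the methyl member); the difference comes to 3.2 kcal/mol, and the lower value belongs to the methyl member. In a conductor-like polarizable continuum model of acetonitrile the methoxy member shows a reaction energy of -1.4 kcal/mol, the methyl member one of -4.6 kcal/mol: a difference of 3.2 kcal/mol, and the methyl member lies lower. The difference, the methyl member's reaction energy less the methoxy member's, is what a formal exchange would cost or give: the methyl member's reaction forwards together with the methoxy member's backwards. Between the gas phase and the conductor-like model of acetonitrile the shifts in reaction energy are +3.0 kcal/mol for the methoxy member, +3.0 kcal/mol for the methyl member: the difference stays at -3.2 kcal/mol, the same to the tenth. Within the class (319 counted pairs from 277 reactions), the median shift of a reaction energy is 1.5 kcal/mol in size, the median change of a difference 0.7 kcal/mol; eight in ten differences change by 1.3 kcal/mol or less; a lower member can be named in the gas phase in 233 pairs: in the conductor-like model of acetonitrile the same member is lower in 207, the other in none, and the call is too close in 26; the pairs counted for the class include this pair. If a further pair from the class is to be judged, take the difference as it stands in the gas phase and use that value in the conductor-like model of acetonitrile: eight pairs out of ten stay within 1.3 kcal/mol; the lower member stays the lower in 207 of 233 pairs that can be ranked; for a single reaction energy the median shift is 1.5 kcal/mol: at least twice a difference's 0.7 kcal/mol; whether the continuum model is right in itself, these counts do not say. In this pair the difference is the same to the tenth at both settings, within the rule's 1.3 kcal/mol; and the methyl member keeps the lower reaction energy from the gas phase to the conductor-like model of acetonitrile.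

How often such an estimate holds was counted on some computed cases of the class; for further cases it may hold less often.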